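Question: which bonds change in the step `COCc1ccc(/[N:5]=[CH:3]/[C:6](C)=[N+:8]=[N-:2])cc1>>COCc1ccc(-[n:5]2[cH:3][c:6](C)[n:8][n:2]2)cc1`, how high is its barrier, and where does this step stand among steps of its class?

The step drawn here, read from left to right, is a ring closure of an alpha-diazoimine to a 1,2,3-triazole.

On the imine carbon C3 of the reactant sit one hydrogen atom and the diazo carbon C6. On the imine nitrogen N5 sits a benzene ring, and that ring carries a methoxymethyl group in the para position. C6 bears a methyl group next to its bond to C3, and it is joined by a double bond to N8. N8 is joined by a double bond to the terminal atom N2. As drawn, N8 carries a formal positive charge and N2 a formal negative charge, and the molecule as a whole is neutral. The reacting atoms form an open chain in the order N5, C3, C6, N8, N2, with N5 and N2 as its two ends.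

One bond forms in this step: the new bond N5-N2 joins the two ends of the chain. No bond breaks. N5-C3, the imine double bond of the reactant, drops to a single bond in the alternating drawing of the new ring. C3-C6, a single bond in the reactant, rises to a double bond in that same drawing, and C6-N8 drops from a double bond to a single bond.

The product holds a new five-membered ring of three nitrogen atoms and two carbon atoms. In it, N5 bears the substituted benzene ring, C3 keeps its hydrogen atom, C6 keeps its methyl group, and the formal charges on N8 and N2 are gone.

The geometries come from B3LYP-D3(BJ)/def2-SVP; the barriers, electronic energies in the gas phase, count from the minimum at the reactant end of the path.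

The barrier of this step: 11.1 kcal/mol at M06-2X/def2-TZVP; 8.9 kcal/mol at ωB97M-V/def2-TZVP; the move, -2.2 kcal/mol.

For that change the class's median is -2.2 kcal/mol over 31 steps computed alike; eight of ten lie between -2.3 kcal/mol and -2.2 kcal/mol; this step lies at the upper edge of that span.

For a next step of this class computed alike: add the class's median to the barrier at M06-2X/def2-TZVP and allow for 0.1 kcal/mol: in eight of ten or more of these steps the sum lay that near the barrier at ωB97M-V/def2-TZVP.

For this step the sum is 8.9 kcal/mol and the barrier at ωB97M-V/def2-TZVP 8.9 kcal/mol: 0.0 kcal/mol apart, within the allowance; without the median added the miss is 2.2 kcal/mol; this step is one of the 31 steps counted.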